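`CC(=O)OC[C@:9]1([Cl:3])[N:2]=[N:1]1`

Two bonds have to break, C9-N2 and C9-N1, in `CC(=O)OC[C@:9]1([Cl:3])[N:2]=[N:1]1>>CC(=O)OC[C:9][Cl:3].[N:2]#[N:1]`. The step drawn here, read from left to right, is a loss of dinitrogen from a diazirine to a carbene. The reactant is a three-membered ring of C9, N1 and N2, with a double bond between the two nitrogens. C9 is the ring's one carbon, and it carries two groups outside the ring: the chlorine Cl3 and a methylene carbon. That methylene is bonded through an oxygen to an acetyl group, giving an acetate ester at that end of the molecule. Two molecules stand on the product side. One is dinitrogen, made of N1 and N2 alone, with N2-N1 drawn as a triple bond. The other is the carbene, in which C9 has two bonds, one to Cl3 and one to the methylene carbon. No new bond is drawn between atoms that were apart in the reactant: both nitrogens leave C9 as one unit. Reaction energies are differences between the separate, relaxed molecules of the two sides; one set of geometries, optimised at B3LYP-D3(BJ)/def2-SVP, serves both levels; the energies are electronic, in the gas phase. This step's reaction energy is 8.3 kcal/mol at M06-2X/def2-TZVP and 5.5 kcal/mol at ωB97M-V/def2-TZVP; that is a shift of -2.8 kcal/mol. For this class (107 counted steps), the median shift is -2.6 kcal/mol, with eight of ten between -2.9 kcal/mol and -1.8 kcal/mol; this step is among those counted and lies inside that span. Given a further step of the class, take 2.6 kcal/mol off the value at M06-2X/def2-TZVP, and the result estimates its reaction energy at ωB97M-V/def2-TZVP, with a margin of 0.8 kcal/mol (how far the span above reaches from its median); it is the shift's spread that the margin measures: how near either level comes to the true value is another matter. Worked on this step, 8.3 kcal/mol less 2.6 kcal/mol makes 5.7 kcal/mol; at ωB97M-V/def2-TZVP the calculation gives 5.5 kcal/mol; the difference, 0.2 kcal/mol, is inside the margin.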